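Start with the ring of carbon atoms in which the bonds change, and keep the reaction in front of you as drawn: `O=[C:1]1[CH2:9][C@H:6]2N[C@@H:3]12>>O=[C:1]=[CH:3]N[CH:6]=[CH2:9]`. Sorted by what happens to the bonds, this step stands with steps that start from one molecule, from two public data sets, recomputed at one level, in which likewise two carbon-carbon bonds break and two carbon-carbon single bonds become double bonds. Of a structure only the changing bonds, and which of them have an atom in common, decide on membership; 10 non-hydrogen atoms is the largest member's size.

What are you looking at on the left? A bicyclic ketone. Go round its carbon ring and you meet C1, the carbonyl carbon with its oxygen; C9, a methylene group; then C6 and C3, each bearing one hydrogen, with C3 bonded back to C1. A nitrogen with its hydrogen bridges C3 and C6, and that gives a three-membered ring of C3, C6 and the nitrogen. The other ring is four-membered, and the two rings share the C6-C3 bond. Which bonds change? C1-C9 breaks, and C6-C3 breaks. C1-C3 rises to a double bond, and C9-C6 rises to a double bond. At the saddle point the reacting atoms C1, C9, C6 and C3 form a ring of four atoms. And what do you have on the right? An open chain with the nitrogen at its centre. One side is a ketene: C3 bears the nitrogen and one hydrogen, and C1 bears the oxygen. The other side is a vinyl group: C6 bears the nitrogen and one hydrogen, and C9 is a terminal methylene group.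

B3LYP-D3(BJ)/def2-SVP, gas phase, for energies, geometries and harmonic frequencies alike; in this class one molecule passes through the saddle point, and both barriers count from the minimum at the reactant end of the path. A barrier with zero-point energy is the electronic barrier plus the change in the energy that vibrations retain at absolute zero. This step's barrier goes from 23.3 kcal/mol in electronic energy to 21.8 kcal/mol with zero-point energy: by -1.5 kcal/mol. Over 63 counted steps of the class: a median correction of -3.1 kcal/mol, -4.4 kcal/mol to -2.0 kcal/mol for four in five; this step's correction lies over that range. To estimate a further step of this class, take 3.1 kcal/mol off its electronic barrier and expect to be within 1.3 kcal/mol, as for at least four in five counted steps. Here: 23.3 kcal/mol less 3.1 kcal/mol leaves 20.2 kcal/mol, against 21.8 kcal/mol computed: 1.6 kcal/mol apart, outside the margin.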